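A: The forecaster had the two drawn structures, the list of bonds that change, the method and the medium. It had no number from the calculation. The reactant is `C[O:7][N:4](N)[CH:1](C)[CH3:3]` and the product is `C[O:7][C@@H:1](C)[N:4](N)[CH3:3]`.

B: What do the drawings alone say?

A: In the reactant C1 carries the methyl carbon C3, and N4 carries the methoxy oxygen O7. In the product the two groups have changed places. C1-C3 breaks and N4-O7 breaks. C3-N4 forms and C1-O7 forms. The reacting atoms make a ring of four atoms.

B: How did the forecaster get from that ring to a barrier?

A: The forecaster reasoned that two groups would have to sit between old and new partners at once, so the climb should exceed that of a single shift. It thought the nitrogen-oxygen bond weak and polarised, so that loosening it should be cheap. The forecaster argued that the lone pair of the neighbouring amino group could steady positive character growing on N4. The forecaster judged methyl a poor migrating group, and it expected the bridging methyl to be the costly part. The forecaster concluded that the rearrangement should be thermally demanding but feasible.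

B: And the look of the saddle point?

A: The forecaster assumed that making and breaking would balance, so it expected a reaction energy close to zero. From that the forecaster inferred a central transition state. It expected C1-O7 to be long for a bond being made. It pictured N4-O7 as stretched beyond its normal length, and it thought that bond would not be severed.

B: Then the geometry. What does the four-membered ring look like?

A: The calculation gives lengths of 2.03 Å for C1-C3 and 2.38 Å for N4-O7 and 2.19 Å for C3-N4 and 2.03 Å for C1-O7 at the transition state.

B: Lengths are one measure. How are the bond orders defined?

A: For the record, the bond orders are of Wiberg's kind, in the IAO basis and the charges are IAO charges, at B3LYP-D3(BJ)/def2-SVP on the data set's geometries. On the two breaking bonds: the bond order of C1-C3 at the transition state, 0.41, is larger than that of N4-O7, 0.13. On the two forming bonds: the bond order of C3-N4 at the transition state, 0.28, and that of C1-O7, 0.29, are about the same.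

B: How far has each breaking bond come?

A: By the calculation, N4-O7 stands at 88% of its change in bond order at the transition state, and C1-C3 stands at 60% of its change in bond order. Over the whole ring, the four forming and breaking bonds have made 51% of their change in bond order on average.

B: Where does the charge sit?

A: The calculation puts O7 with a charge of -0.65 e and C1 with a charge of 0.13 e.

B: Now the energies. Under which convention?

A: A word on that: what follows is electronic energy at B3LYP-D3/TZVP in the gas phase wherever nothing else is named, with each barrier counted from the reactant as the data set optimised it on its own. The RGD1 data set reports no path followed from this saddle point at a DFT level; it assigned the saddle point to this reaction with a trained classifier; the energies, at B3LYP-D3/TZVP, are the set's own, and the bond orders and charges are ours, at B3LYP-D3(BJ)/def2-SVP on the set's geometries. The data set lists this step in the opposite direction: the side told here as the reactant is the one that it lists as the product, and the barrier told here is counted from the data set's own energies of the saddle point and of that side.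

B: How high is the climb?

A: The calculation gives a barrier of 72.0 kcal/mol in electronic energy at B3LYP-D3/TZVP in the gas phase (above the reactant as the data set optimised it on its own).

B: And the balance between the two sides?

A: The calculation gives a -19.8 kcal/mol reaction energy in electronic energy at B3LYP-D3/TZVP in the gas phase (between the molecules of the two sides, each as the data set optimised it on its own). At this level the calculation puts the step further downhill than the forecaster's guess of a reaction energy close to zero. For the back reaction it gives a reverse barrier in electronic energy at B3LYP-D3/TZVP in the gas phase (above the product as the data set optimised it on its own) that comes to 91.8 kcal/mol.

B: Item by item, then. The barrier?

A: On the barrier: the blind forecast of 48.0 kcal/mol for the barrier in electronic energy at B3LYP-D3/TZVP in the gas phase (above the reactant as the data set optimised it on its own) lies 24.0 kcal/mol under the calculated value.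

B: The character of the saddle point?

A: On its position: the blind forecast that the transition state would be central holds: the saddle point is central.

B: The two lengths?

A: On the breaking bond to oxygen: the blind forecast of 1.75 Å for N4-O7 at the transition state is 0.63 Å shorter than the calculated value. On the forming bond to oxygen: the forecast of 1.95 Å for C1-O7 is 0.08 Å shorter than the calculated value and counts as a hit.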